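Let us put the step on the board: `c1coc([C:8](CCC/[CH:2]=[CH:5]/[CH:3]=[CH2:6])=[CH2:7])c1>>c1coc([C@@:8]23CCC[C@@H:2]2[CH:5]=[CH:3][CH2:6][CH2:7]3)c1`. We need two new bonds, C6-C7 and C2-C8, and the drawing has no bond that breaks outright. C6-C3, C5-C2 and C7-C8 each drop to a single bond, and C3-C5 rises to a double bond. C8 carries the furan ring, and three methylene groups link it to C2. The step drawn here, read from left to right, is an intramolecular Diels-Alder reaction. At the saddle point the ring fusion at C2-C8 is cis.

Now we take our time over a plain question. How high is this saddle point? One saddle point can carry several barriers, all of them correct. Which energy do we mean when we say "the barrier", and from which zero do we count it?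

We begin by writing our convention on the board: unless something else is named, an energy here is an electronic energy at ωB97M-V/def2-TZVP on geometries from B3LYP-D3(BJ)/def2-SVP in the gas phase, and a barrier is counted from the reactant at its lowest located minimum. On that convention the calculation finds a 28.8 kcal/mol barrier in electronic energy above the reactant at its lowest located minimum at ωB97M-V/def2-TZVP//B3LYP-D3(BJ)/def2-SVP in the gas phase.

What happens as we go from the bare electronic energy to the next kind of energy? Our next line on the board is a 29.3 kcal/mol barrier in electronic energy with zero-point energy above the reactant at its lowest located minimum at ωB97M-V/def2-TZVP//B3LYP-D3(BJ)/def2-SVP in the gas phase. Going from electronic energy to electronic energy with zero-point energy at B3LYP-D3(BJ)/def2-SVP in the gas phase moves the barrier, counted from the reactant at its lowest located minimum, by 0.5 kcal/mol, which counts as about the same.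

We turn to enthalpy, and beside the earlier lines we write a 28.1 kcal/mol barrier in enthalpy above the reactant at its lowest located minimum at ωB97M-V/def2-TZVP//B3LYP-D3(BJ)/def2-SVP in the gas phase. Going from electronic energy to enthalpy at B3LYP-D3(BJ)/def2-SVP in the gas phase moves the barrier, counted from the reactant at its lowest located minimum, by 0.7 kcal/mol, which counts as about the same.

What does free energy do to the count? The calculation arrives at a 32.3 kcal/mol barrier in free energy (harmonic, 1 atm) above the reactant at its lowest located minimum at ωB97M-V/def2-TZVP//B3LYP-D3(BJ)/def2-SVP in the gas phase. Going from electronic energy to free energy (harmonic, 1 atm) at B3LYP-D3(BJ)/def2-SVP in the gas phase raises the barrier, counted from the reactant at its lowest located minimum, by 3.5 kcal/mol.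

The soft vibrations call for a word of their own. The treatment of low modes after Grimme gives each vibration an entropy between that of a harmonic oscillator and that of a free rotor, the softer the vibration the closer to the rotor, and it leaves zero-point energy and enthalpy harmonic. With that treatment we write a 31.1 kcal/mol barrier in free energy (low modes after Grimme, 1 atm) above the reactant at its lowest located minimum at ωB97M-V/def2-TZVP//B3LYP-D3(BJ)/def2-SVP in the gas phase. Going from electronic energy to free energy (low modes after Grimme, 1 atm) at B3LYP-D3(BJ)/def2-SVP in the gas phase raises the barrier, counted from the reactant at its lowest located minimum, by 2.4 kcal/mol.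

What remains on this list is the standard state. For the harmonic treatment we have a 32.3 kcal/mol barrier in free energy (harmonic, 1 M) above the reactant at its lowest located minimum at ωB97M-V/def2-TZVP//B3LYP-D3(BJ)/def2-SVP in the gas phase. For the low modes after Grimme we have a 31.1 kcal/mol barrier in free energy (low modes after Grimme, 1 M) above the reactant at its lowest located minimum at ωB97M-V/def2-TZVP//B3LYP-D3(BJ)/def2-SVP in the gas phase.

Now the other question, the zero. This step starts from one molecule, and so far we have counted from the reactant at its lowest located minimum. The minimum at the reactant end of the path is a starting point of its own. Counted from there, the saddle point lies at a 25.4 kcal/mol barrier in electronic energy above the minimum at the reactant end of the path at ωB97M-V/def2-TZVP//B3LYP-D3(BJ)/def2-SVP in the gas phase.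

And where does the step lead? The step has a reaction energy of -36.9 kcal/mol in electronic energy between the minima at the two ends of the path at ωB97M-V/def2-TZVP//B3LYP-D3(BJ)/def2-SVP in the gas phase. It also has a reaction energy of -31.3 kcal/mol in electronic energy between the minima at the two ends of the path at B3LYP-D3(BJ)/def2-SVP in the gas phase.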